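How high is the barrier of `CC(=O)/[C:4](C)=[S+:3]/[O-:5].FC(F)(F)[C:2]#[CH:8]>>CC(=O)[C@@:4]1(C)[S:3][O:5][CH:8]=[C:2]1C(F)(F)F`, and how far does that number differ from one level of theory to another?

Start with the ring of atoms in which the bonds change: at the saddle point the reacting atoms C4, S3, O5, C8 and C2 form a ring of five atoms. Now read the two molecules as drawn. On the left, C4 carries a methyl group and an acetyl group and is doubly bonded to S3; S3 carries the positive formal charge and is bonded to O5, which carries the negative one. In the partner, C2 carries the trifluoromethyl group, C8 carries a hydrogen, and a triple bond joins them. Two bonds form, C4-C2 and O5-C8, and the two molecules become one ring. C4-S3 drops to a single bond. C2-C8 is drawn triple on the left and double on the right. The step drawn here, read from left to right, is a 1,3-dipolar cycloaddition of a sulfine (a thiocarbonyl oxide) to an alkyne. This sulfine has two forms, and this step starts from the one with the larger group on carbon across from the oxygen; its barrier and reaction energy count from that form alone.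

Now to your question. The saddle point and the minima on both sides were optimised at B3LYP-D3(BJ)/def2-SVP in the gas phase, and that is the geometry's own level. Every other level here is a single point on those geometries: the atoms stay where they are and only the energy is worked out anew. Three questions stand open. Which way does the barrier shift at each other level? By how much? And what becomes of the reaction energy?

Throughout, energies are given in electronic energy at B3LYP-D3(BJ)/def2-SVP in the gas phase and a barrier is counted from the separated molecules, unless something else is named. Take the shifts before the barriers themselves. Their order comes from the names of the levels: first the level that keeps the basis set, then the one that changes the basis set, then the one that changes the functional as well. Going from B3LYP-D3(BJ)/def2-SVP to B3LYP/def2-SVP//B3LYP-D3(BJ)/def2-SVP, in electronic energy in the gas phase, raises the barrier, counted from the separated molecules, by 8.8 kcal/mol. Next, going from B3LYP-D3(BJ)/def2-SVP to B3LYP/6-31G(d)//B3LYP-D3(BJ)/def2-SVP, in electronic energy in the gas phase, raises the barrier, counted from the separated molecules, by 8.4 kcal/mol. And for the third level, going from B3LYP-D3(BJ)/def2-SVP to M06-2X/6-311+G(d,p)//B3LYP-D3(BJ)/def2-SVP, in electronic energy in the gas phase, raises the barrier, counted from the separated molecules, by 4.9 kcal/mol.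

Now the barriers themselves, in that same order, beginning from the geometry's own level. The starting figure is a barrier that comes to 9.8 kcal/mol above the separated molecules, in electronic energy at B3LYP-D3(BJ)/def2-SVP in the gas phase. Beside it stands a barrier that comes to 18.6 kcal/mol above the separated molecules, in electronic energy at B3LYP/def2-SVP//B3LYP-D3(BJ)/def2-SVP in the gas phase. Next comes a barrier that comes to 18.2 kcal/mol above the separated molecules, in electronic energy at B3LYP/6-31G(d)//B3LYP-D3(BJ)/def2-SVP in the gas phase. The last of the four is a barrier that comes to 14.7 kcal/mol above the separated molecules, in electronic energy at M06-2X/6-311+G(d,p)//B3LYP-D3(BJ)/def2-SVP in the gas phase.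

The reaction energies rest on the same minima, so they can be read in the same order of levels. The step begins this list with a reaction energy that comes to -66.0 kcal/mol between the separate, relaxed molecules of the two sides, in electronic energy at B3LYP-D3(BJ)/def2-SVP in the gas phase. Then comes a reaction energy that comes to -57.7 kcal/mol between the separate, relaxed molecules of the two sides, in electronic energy at B3LYP/def2-SVP//B3LYP-D3(BJ)/def2-SVP in the gas phase. Next stands a reaction energy that comes to -55.6 kcal/mol between the separate, relaxed molecules of the two sides, in electronic energy at B3LYP/6-31G(d)//B3LYP-D3(BJ)/def2-SVP in the gas phase. The list closes with a reaction energy that comes to -66.1 kcal/mol between the separate, relaxed molecules of the two sides, in electronic energy at M06-2X/6-311+G(d,p)//B3LYP-D3(BJ)/def2-SVP in the gas phase. Outside that comparison, ωB97M-V/def2-TZVP, which benchmarks usually find more accurate, gives this step a barrier of 20.6 kcal/mol and a reaction energy of -56.0 kcal/mol on the same geometries.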